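`C[Si:1](C)(C)[N:4]1CC[C:6]1=[O:3]>>C[Si:1](C)(C)[O:3][C:6]1=[N:4]CC1`

`COC[C@@H]1C[N:4]([Si:1](C)(C)C)[C:6]1=[O:3]>>COC[C@@H]1C[N:4]=[C:6]1[O:3][Si:1](C)(C)C`

The pair shown is made of two reactions of a single class: each time, from left to right as drawn, a 1,3-shift of a silyl group from nitrogen to oxygen.

Both the hydrogen member and the methoxymethyl member have the same core on the left-hand side: a four-membered ring of N4, C6 and two ring carbons, with O3 double-bonded to C6 and a trimethylsilyl group attached to N4 through Si1. On the right-hand side of each, that four-membered ring has N4 double-bonded to C6, and the trimethylsilyl group stands on O3, which is singly bonded to C6. The right-hand side has an Si1-O3 bond that the left-hand side lacks, and the Si1-N4 bond is gone. N4-C6 rises to a double bond and C6-O3 drops to a single bond. The one changed group sits on the ring carbon bonded to C6. In the hydrogen member that carbon carries a hydrogen, and in the methoxymethyl member it carries a methoxymethyl group. On each side of both reactions, this carbon is next to C6, with the ring methylene between it and N4, and O3 and Si1 stand further off.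

One definition serves both members: right-hand side less left-hand side, taken between the reactant and the product, each at its lowest located minimum; at neither level is a structure relaxed again: reactants and products stand as optimised at B3LYP-D3(BJ)/def2-SVP; lower means more negative or less positive, and a lower member is named only where the two differ by more than 1.0 kcal/mol; only the level changes; the reaction energies stay electronic and in the gas phase.

At B3LYP-D3(BJ)/def2-SVP the reaction energy of the hydrogen member is 12.4 kcal/mol and that of the methoxymethyl member 13.8 kcal/mol; the hydrogen member's reaction energy is the lower of the two, by 1.4 kcal/mol.

The hydrogen member's reaction energy at B3LYP-D3(BJ)/def2-TZVP amounts to 10.6 kcal/mol, the methoxymethyl member's to 11.6 kcal/mol, 1.0 kcal/mol from each other: no lower member is named.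

The difference, the methoxymethyl member's reaction energy less the hydrogen member's, is itself a reaction energy: that of a formal exchange, the methoxymethyl member's reaction run forwards and the hydrogen member's run backwards.

Putting B3LYP-D3(BJ)/def2-TZVP in place of B3LYP-D3(BJ)/def2-SVP shifts the hydrogen member's reaction energy by -1.8 kcal/mol and the methoxymethyl member's by -2.2 kcal/mol: the difference goes from +1.4 kcal/mol to +1.0 kcal/mol, a change of 0.4 kcal/mol.

For this class the count runs over 244 pairs, which draw on 171 reactions: this change of level shifts a reaction energy by 1.7 kcal/mol and the difference within a pair by 0.2 kcal/mol, median sizes; in eight pairs out of ten the difference changes by at most 0.6 kcal/mol; a lower member can be named at B3LYP-D3(BJ)/def2-SVP in 119 pairs: at B3LYP-D3(BJ)/def2-TZVP the same member is lower in 104, the other in none, and the call is too close in 15; the pairs counted for the class include this pair.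

If a further pair from the class is to be judged, the difference at B3LYP-D3(BJ)/def2-TZVP can be put equal to the one at B3LYP-D3(BJ)/def2-SVP, a rule that is off by 0.6 kcal/mol or less eight times out of ten; the ranking is kept in 104 of 119 ranked pairs; a difference changes by 0.2 kcal/mol in the median, a reaction energy on its own shifts by 1.7 kcal/mol: at least twice as much; the counts compare one setting with the other and give no verdict on either level.

Carried over unchanged, this pair's difference would be off by 0.4 kcal/mol, within the 0.6 kcal/mol allowed; at B3LYP-D3(BJ)/def2-SVP the lower reaction energy belongs to the hydrogen member; at B3LYP-D3(BJ)/def2-TZVP the call is too close.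

How often such an estimate holds was counted on some computed cases of the class; for further cases it may hold less often.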